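At the reactant end of the path, before any bond has started to change, two molecules are present, a six-membered cyclic ester that carries a methyl ester group and an aldehyde with a carbon-carbon double bond: `COC(=O)[c:9]1c(=O)o[cH:2][cH:3][cH:7]1.C/[CH:8]=[CH:5]/C=O>>COC(=O)[C@@:9]12C(=O)O[C@@H:2]([CH:3]=[CH:7]1)[C@H:8](C)[C@H:5]2C=O`. As drawn, from left to right, this step is a Diels-Alder reaction of a 2-pyrone with an alkene.

The ring of `COC(=O)[c:9]1[cH:7][cH:3][cH:2]oc1=O` holds five carbons and one oxygen. The sequence from the ring oxygen is C2, C3, C7, C9, then the ring carbonyl carbon, which closes back onto the oxygen. As drawn, double bonds join C2 to C3 and C7 to C9, and the single bond C7-C3 lies between them. These four carbons form the diene unit, with C2 and C9 at its ends. C2 carries one hydrogen and the ring oxygen. C3 and C7 carry one hydrogen each. C9 carries no hydrogen: it bears the methyl ester group and is bonded to the ring carbonyl carbon, and two carbonyl groups therefore sit directly on this atom. In `C/[CH:8]=[CH:5]/C=O` the double bond joins C8 and C5. C8 bears a methyl group and one hydrogen, C5 bears the formyl group and one hydrogen, and as drawn these two groups stand on opposite sides of the double bond.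

Two bonds form in this step. C9-C5 forms between the ester-bearing end of the diene unit and the formyl-bearing alkene carbon. C2-C8 forms between the oxygen-bearing end and the methyl-bearing alkene carbon. In the same step C9-C7 drops to a single bond, C3-C2 drops to a single bond, C5-C8 drops to a single bond, and C7-C3 rises to a double bond. The ring oxygen stays on C2, and the ring carbonyl carbon stays on C9.

In the product `COC(=O)[C@:9]12[CH:7]=[CH:3][C@H:2](OC1=O)[C@H:8](C)[C@H:5]2C=O` a new six-membered carbocycle runs through C9, C7, C3, C2, C8 and C5. C9 and C2 are the bridgeheads of a bicyclic lactone, linked by three bridges: the ester link through the ring carbonyl carbon and the ring oxygen, the pair C7 and C3, and the pair C5 and C8. C9 is now bonded to four carbons. C2 is bonded to the ring oxygen, C3, C8 and one hydrogen. The formyl group on C5 stands next to C9, and the methyl group on C8 stands next to C2.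

How far a bond has come means the share that it has made of its change in Wiberg bond order between the path's two ends; energies are electronic, at B3LYP-D3(BJ)/def2-SVP, in the gas phase, counted from the complex of the two partners. 23.7 kcal/mol up to the saddle point, -10.8 kcal/mol from end to end of the path. At the saddle point C9-C5 measures 2.46 Å (bond order 0.25) and C2-C8 measures 1.99 Å (bond order 0.50). There the two forming bonds have come 39% of their way on the mean; in its class, 181 steps computed alike, the median is 40% and eight of ten lie between 37% and 43%: this step lies inside that span. Halved at the median of their reaction energies, -14.4 kcal/mol, these steps show a median of 40% at the saddle points of the more downhill half and of 41% in the other half: within a point of each other: in this class the two halves do not part; this step is of the less downhill half. Over 167 classes computed alike the classes' saddle points lie at a median of 26% in the most downhill third of the classes, by their median reaction energies (-107.9 kcal/mol to -35.0 kcal/mol), of 39% in the middle third and of 51% in the third at the uphill end (-7.8 kcal/mol to +38.4 kcal/mol); this step's class, at -14.4 kcal/mol, stands in the middle third; for related steps textbooks know this direction, the more downhill the earlier the saddle point, as the Hammond postulate. Within 3 points of the median of this step's class: there lie eight of ten or more of its steps, and so much a next step of the class has to allow for. This step's reaction energy is better taken from ωB97M-V/def2-TZVP, which on the same geometries gives -20.2 kcal/mol. At ωB97M-V/def2-TZVP the median reaction energy for this step's class would be about -21 kcal/mol in place of -14.4 kcal/mol.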